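`C[c:7]1[n:9][n:1][cH:6][n:5][n:8]1.C[Si](C)(C)C[C:11]#[CH:10]>>C[Si](C)(C)C[C:11]1=[CH:10][C@@H:6]2[N:1]=[N:9][C@@:7]1(C)[N:8]=[N:5]2`

`C[c:7]1[n:9][n:1][cH:6][n:5][n:8]1.[CH:11]#[CH:10]>>C[C@@:7]12[N:9]=[N:1][C@@H:6]([N:5]=[N:8]1)[CH:10]=[CH:11]2`

The two reactions shown share their class: either one, taken from left to right as drawn, is a Diels-Alder reaction of an azine with an alkyne.

The single change between the two structures stands on C11: the (trimethylsilyl)methyl member has a (trimethylsilyl)methyl group there, the hydrogen member a hydrogen atom. On the left-hand side of each reaction stand two molecules. One is the same azine in both, a six-membered ring of C7, N9, N1, C6, N5 and N8, with a methyl group on C7 and hydrogen on C6. The other is a terminal alkyne with its triple bond between C11 and C10, and C10 bears hydrogen. On the right-hand side stands one bicyclic molecule. It has two bonds that the left-hand side has not: C7-C11 and C6-C10 form. No bond is gone outright. C11-C10 is a double bond on the right-hand side. C7-N8, C7-N9, N5-C6 and N1-C6 drop to single bonds, while N8-N5 and N9-N1 rise to double bonds. C7 and C6 are now bridgeheads, linked by three two-atom bridges: N9-N1, N8-N5 and C11-C10. The changed group sits directly on C11, an atom whose bonds change, on both sides: on an alkyne carbon on the left, and on a ring carbon bonded to C7 on the right. In the (trimethylsilyl)methyl member its methylene carbon is the atom on C11, and the silicon stands one atom further off.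

The structures of reactants and products were optimised once, at B3LYP-D3(BJ)/def2-SVP, and both levels use them; neither the kind of energy nor the medium changes: each number is an electronic reaction energy in the gas phase; a difference of 1.0 kcal/mol or less is too close to call; above that, the lower reaction energy is the more negative or less positive one; one definition serves both members: right-hand side less left-hand side, taken between the separate, relaxed molecules of the two sides.

At B3LYP-D3(BJ)/def2-SVP the (trimethylsilyl)methyl member shows a reaction energy of -40.1 kcal/mol, the hydrogen member one of -41.8 kcal/mol: a difference of 1.7 kcal/mol, and the hydrogen member lies lower.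

Taken at B3LYP-D3(BJ)/def2-TZVP, the reaction energy is -34.2 kcal/mol in the (trimethylsilyl)methyl member's case and -37.1 kcal/mol in the hydrogen member's; the hydrogen member's reaction energy is the lower of the two, by 2.9 kcal/mol.

On paper, the hydrogen member's reaction forwards and the (trimethylsilyl)methyl member's backwards add up to an exchange, whose energy is the hydrogen member's reaction energy less the (trimethylsilyl)methyl member's.

On going from B3LYP-D3(BJ)/def2-SVP to B3LYP-D3(BJ)/def2-TZVP the reaction energy of the (trimethylsilyl)methyl member shifts by +5.9 kcal/mol, the one of the hydrogen member by +4.7 kcal/mol; the difference was -1.7 kcal/mol and becomes -2.9 kcal/mol: a change of 1.2 kcal/mol.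

Within the class (100 counted pairs from 84 reactions), a reaction energy shifts by 4.9 kcal/mol in the median, a difference by 0.6 kcal/mol (sizes only); eight in ten differences change by 1.0 kcal/mol at most; 82 pairs can be ranked at B3LYP-D3(BJ)/def2-SVP, and at B3LYP-D3(BJ)/def2-TZVP the ranking is unchanged in 77, reversed in none and lost, as too close, in 5; this pair was itself counted for the class.

If a further pair from the class is to be judged, take the difference as it stands at B3LYP-D3(BJ)/def2-SVP and use that value at B3LYP-D3(BJ)/def2-TZVP: eight pairs out of ten stay within 1.0 kcal/mol; the lower member stays the lower in 77 of 82 pairs that can be ranked; for a single reaction energy the median shift is 4.9 kcal/mol: at least twice a difference's 0.6 kcal/mol; agreement between the two settings is counted; the accuracy of either level is a separate matter.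

Held against that rule, this pair's difference changes by 1.2 kcal/mol, outside the rule's 1.0 kcal/mol; the hydrogen member stays the lower member, at B3LYP-D3(BJ)/def2-SVP and at B3LYP-D3(BJ)/def2-TZVP.

How often such an estimate holds was counted on some computed cases of the class; for further cases it may hold less often.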